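Which bonds change in the step `[CH2:5]=[S+:6][O-:9].C[C:7]#[C:1]c1cccc(C#N)c1>>C[C:7]1=[C:1](c2cccc(C#N)c2)[O:9][S:6][CH2:5]1`, and what does the calculation give for this step and for a further one of its class?

In the alkyne `C[C:7]#[C:1]c1cccc(C#N)c1`, the triple bond C7-C1 has a methyl group on C7 and, on C1, a phenyl ring with a cyano group meta to C1. In the sulfine `[CH2:5]=[S+:6][O-:9]`, C5 is a methylene end with a double bond to S6, and S6, with a formal positive charge, has a single bond to O9, with a formal negative charge. The step drawn here, read from left to right, is a 1,3-dipolar cycloaddition of a sulfine (a thiocarbonyl oxide) to an alkyne.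

The product `C[C:7]1=[C:1](c2cccc(C#N)c2)[O:9][S:6][CH2:5]1` is a neutral five-membered ring with oxygen and sulfur as neighbours. Two bonds are new on this side: C5-C7 forms between the methylene end and the methyl-bearing alkyne carbon, and O9-C1 forms between the oxygen and the aryl-bearing alkyne carbon. No link between atoms is gone. C5-S6 drops to a single bond. C7-C1, triple in the alkyne, is drawn double in the ring. Neither S6 nor O9 carries a formal charge in the product, where S6 has the two neighbours C5 and O9.

The energies are electronic, in the gas phase; by reaction energy is meant the difference between the separate, relaxed molecules of the two sides; the geometries come from B3LYP-D3(BJ)/def2-SVP and stay the same at both levels. For this step the calculation gives a reaction energy of -61.4 kcal/mol at B3LYP-D3(BJ)/def2-SVP and of -42.8 kcal/mol at B3LYP-D3(BJ)/def2-TZVP, a shift of +18.6 kcal/mol. In this class, with 679 steps counted, the same change of level shifts the reaction energy by +19.0 kcal/mol in the median, by +17.7 kcal/mol to +20.7 kcal/mol in eight of ten; this step is among those counted and lies inside that span. On a further step of the class, the estimate of the reaction energy at B3LYP-D3(BJ)/def2-TZVP is the value at B3LYP-D3(BJ)/def2-SVP plus 19.0 kcal/mol, give or take 1.7 kcal/mol, that span's farthest reach from its median; what the margin covers is the shift's spread among the counted steps, not the error of either level. Worked on this step, -61.4 kcal/mol plus 19.0 kcal/mol makes -42.4 kcal/mol; the calculation at B3LYP-D3(BJ)/def2-TZVP has -42.8 kcal/mol, 0.4 kcal/mol away, inside the margin.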